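Bonds to make in `CCC[C:9]#[N+:1][CH2-:4].CCC[C:7]#[N:5]>>CCC[C:9]1=[N:1][CH2:4][N:5]=[C:7]1CCC`: C9-C7 and C4-N5, two new bonds between the partners, and no drawn bond breaks outright. On the left C7-N5 and C9-N1 are drawn as triple bonds, and on the right they are double bonds inside the ring. C9 is the carbon carrying one propyl chain in the ylide partner, C4 is its methylene end, and N1 stands between them. C7 carries the other propyl chain and N5 is the cyano nitrogen. The product is a five-membered ring holding two nitrogens, with a propyl chain on each of its two adjacent ring carbons.

The step drawn here, read from left to right, is a 1,3-dipolar cycloaddition of a nitrile ylide to a cyano group.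

What I want pinned down is the number people call the barrier. How high is the saddle point, and above what? Which kind of energy goes into that figure, and how far does the figure move when the kind or the zero changes?

Fix the convention now: unless the sentence names something else, read every energy as electronic energy at ωB97M-V/def2-TZVP on geometries from B3LYP-D3(BJ)/def2-SVP in the gas phase and every barrier as measured from the separated molecules. The bare electronic number from the calculation is a barrier of 8.5 kcal/mol at ωB97M-V/def2-TZVP//B3LYP-D3(BJ)/def2-SVP in the gas phase, in electronic energy, above the separated molecules.

Next term on the ladder. Zero-point energy is the vibrational energy that a molecule keeps even in its lowest vibrational state. With that term included, the saddle point stands at a barrier of 9.6 kcal/mol at ωB97M-V/def2-TZVP//B3LYP-D3(BJ)/def2-SVP in the gas phase, in electronic energy with zero-point energy, above the separated molecules. Enthalpy comes next, with a barrier of 9.3 kcal/mol at ωB97M-V/def2-TZVP//B3LYP-D3(BJ)/def2-SVP in the gas phase, in enthalpy, above the separated molecules. Free energy then gives a barrier of 21.4 kcal/mol at ωB97M-V/def2-TZVP//B3LYP-D3(BJ)/def2-SVP in the gas phase, in free energy (harmonic, 1 atm), above the separated molecules. A different treatment of the low modes brings a barrier of 22.5 kcal/mol at ωB97M-V/def2-TZVP//B3LYP-D3(BJ)/def2-SVP in the gas phase, in free energy (low modes after Grimme, 1 atm), above the separated molecules. Now the standard state, harmonic low modes again: the step has a barrier of 19.5 kcal/mol at ωB97M-V/def2-TZVP//B3LYP-D3(BJ)/def2-SVP in the gas phase, in free energy (harmonic, 1 M), above the separated molecules. For the other low-mode treatment at that same state, the entry is a barrier of 20.6 kcal/mol at ωB97M-V/def2-TZVP//B3LYP-D3(BJ)/def2-SVP in the gas phase, in free energy (low modes after Grimme, 1 M), above the separated molecules.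

Every count so far started from the separated molecules. The two partners can also sit in a complex, and that minimum at the reactant end of the path is a zero of its own. Counted from there, the step has a barrier of 14.5 kcal/mol at ωB97M-V/def2-TZVP//B3LYP-D3(BJ)/def2-SVP in the gas phase, in electronic energy, above the complex of the two partners. The free-energy counterpart from that complex is a barrier of 18.3 kcal/mol at ωB97M-V/def2-TZVP//B3LYP-D3(BJ)/def2-SVP in the gas phase, in free energy (harmonic, 1 M), above the complex of the two partners.

How far apart do the two zeros lie? Counted from the complex of the two partners the barrier in electronic energy at B3LYP-D3(BJ)/def2-SVP in the gas phase is 7.4 kcal/mol higher than counted from the separated molecules. One caution: in a basis of this size each partner borrows the other's basis functions once the two are close, which lowers the complex and the transition state by a few kcal/mol against the separated molecules (basis-set superposition).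

Last, where the step leads. The step has a reaction energy of -54.1 kcal/mol at B3LYP-D3(BJ)/def2-SVP in the gas phase, in electronic energy, between the minima at the two ends of the path. It shows a reaction energy of -58.3 kcal/mol at ωB97M-V/def2-TZVP//B3LYP-D3(BJ)/def2-SVP in the gas phase, in electronic energy, between the minima at the two ends of the path.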